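`CC(C)(C1CCC1)[C:4]#[CH:6].C[B:9](Cl)[Cl:1]`

I start with the drawing. C4 is the inner carbon of the triple bond, and it is joined to a quaternary carbon. That neighbouring carbon carries two methyl groups and a four-membered ring. C6 is the terminal carbon and carries one hydrogen. B9 carries a methyl group and two chlorines, and Cl1 is one of those chlorines. Here is the reaction as drawn: `CC(C)(C1CCC1)[C:4]#[CH:6].C[B:9](Cl)[Cl:1]>>CC(C)(C1CCC1)/[C:4](=[CH:6]/[B:9](C)Cl)[Cl:1]`. As drawn, from left to right, this step is a haloboration of an alkyne, boron and the halogen adding to one side over four centres. I read the bonds off the two sides. C6-B9 forms. C4-Cl1 forms. B9-Cl1 breaks.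

There is one saddle point to consider, and I have three questions about it. How high is its barrier? How far does that number move when I change the kind of energy? How far does it move when I change the level?

I fix the convention now. The setting, unless another is named: electronic energy, ωB97M-V/def2-TZVP//B3LYP-D3(BJ)/def2-SVP, the gas phase, with a barrier measured from the separated molecules. On that footing, the calculation finds a 12.8 kcal/mol barrier in electronic energy above the separated molecules at ωB97M-V/def2-TZVP//B3LYP-D3(BJ)/def2-SVP in the gas phase.

Zero-point energy is the first change. With it I have a 13.7 kcal/mol barrier in electronic energy with zero-point energy above the separated molecules at ωB97M-V/def2-TZVP//B3LYP-D3(BJ)/def2-SVP in the gas phase. Enthalpy is the next kind, and I write down a 13.2 kcal/mol barrier in enthalpy above the separated molecules at ωB97M-V/def2-TZVP//B3LYP-D3(BJ)/def2-SVP in the gas phase. Free energy comes next, with every mode harmonic. Here I get a 27.1 kcal/mol barrier in free energy (harmonic, 1 atm) above the separated molecules at ωB97M-V/def2-TZVP//B3LYP-D3(BJ)/def2-SVP in the gas phase.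

Now I treat the low modes differently. In the treatment after Grimme, each vibration's entropy lies between that of a harmonic oscillator and that of a free rotor, the softer the vibration the closer to the rotor, while zero-point energy and enthalpy stay harmonic. This treatment yields a 27.8 kcal/mol barrier in free energy (low modes after Grimme, 1 atm) above the separated molecules at ωB97M-V/def2-TZVP//B3LYP-D3(BJ)/def2-SVP in the gas phase.

I change the standard state next. The harmonic treatment now yields a 25.2 kcal/mol barrier in free energy (harmonic, 1 M) above the separated molecules at ωB97M-V/def2-TZVP//B3LYP-D3(BJ)/def2-SVP in the gas phase. The treatment after Grimme yields a 25.9 kcal/mol barrier in free energy (low modes after Grimme, 1 M) above the separated molecules at ωB97M-V/def2-TZVP//B3LYP-D3(BJ)/def2-SVP in the gas phase.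

Now I hold the geometries and change the level. Keeping the structures of the saddle point and of the minima on both sides as B3LYP-D3(BJ)/def2-SVP gave them, the barrier in electronic energy above the separated molecules in the gas phase is 8.3 kcal/mol at B3LYP-D3(BJ)/def2-SVP, 15.4 kcal/mol at B3LYP/6-31G(d), 11.6 kcal/mol at M06-2X/6-31G(d), 5.5 kcal/mol at PBE0-D3(BJ)/def2-SVP and 12.8 kcal/mol at ωB97M-V/def2-TZVP.

I take the shifts one at a time. For the first comparison, in electronic energy in the gas phase, the change from B3LYP-D3(BJ)/def2-SVP to B3LYP/6-31G(d)//B3LYP-D3(BJ)/def2-SVP raises the barrier, counted from the separated molecules, by 7.1 kcal/mol. For the second, in electronic energy in the gas phase, the change from B3LYP-D3(BJ)/def2-SVP to M06-2X/6-31G(d)//B3LYP-D3(BJ)/def2-SVP raises the barrier, counted from the separated molecules, by 3.3 kcal/mol. For the third, in electronic energy in the gas phase, the change from B3LYP-D3(BJ)/def2-SVP to PBE0-D3(BJ)/def2-SVP//B3LYP-D3(BJ)/def2-SVP lowers the barrier, counted from the separated molecules, by 2.8 kcal/mol.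

Where does the step lead? The step shows a reaction energy that comes to -7.2 kcal/mol in electronic energy between the minima at the two ends of the path at ωB97M-V/def2-TZVP//B3LYP-D3(BJ)/def2-SVP in the gas phase. The step also shows a reaction energy that comes to -9.5 kcal/mol in electronic energy between the minima at the two ends of the path at B3LYP-D3(BJ)/def2-SVP in the gas phase.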